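The bonds to be made and broken are read off `COC(=O)[C:8](/[CH:5]=[N:3]/c1ccco1)=[N+:1]=[N-:7]>>COC(=O)[c:8]1[cH:5][n:3](-c2ccco2)[n:7][n:1]1`: N3-N7 is the one new bond, no sigma framework is cut open, and N3-C5, C5-C8, N1-C8 and N1-N7 are the bonds whose order is rewritten. As drawn, from left to right, this step is a ring closure of an alpha-diazoimine to a 1,2,3-triazole. The reactant is an open chain of functional groups centred on C8. C8 carries the methyl ester through its carbonyl carbon, is doubly bonded to N1 of the diazo group, and is singly bonded to C5. N1 bears the formal positive charge and the terminal N7 the formal negative charge, and N1-N7 is drawn as a double bond. C5 carries one hydrogen and is doubly bonded to N3. N3 holds the furan ring, attached through the ring carbon next to the furan oxygen. As drawn, C8 and the furan ring stand trans across N3-C5. The atoms N7, N1, C8, C5 and N3 form a chain of five, and N3-N7 joins its two ends. The furan ring and the ester group stay as they are drawn on both sides of the arrow. The product is a neutral five-membered ring of two carbons and three nitrogens, in which N3 bears the furan ring, C5 its hydrogen and C8 the ester group, while N1 and N7 carry no substituent. Written with alternating bonds, this ring shows that N3-C5 and N1-C8 drop to single bonds and C5-C8 rises to a double bond. Both barriers are electronic energies in the gas phase, counted from the reactant at its lowest located minimum, on geometries from B3LYP-D3(BJ)/def2-SVP. At B3LYP-D3(BJ)/def2-SVP this step's barrier is 9.6 kcal/mol, at ωB97M-V/def2-TZVP 11.2 kcal/mol: a move by +1.6 kcal/mol. In its class, 64 steps computed alike, the same change comes to +1.9 kcal/mol in the median and to between +0.4 kcal/mol and +2.6 kcal/mol in eight of ten: this step lies inside that span. The barrier at B3LYP-D3(BJ)/def2-SVP with the class's median added came within 1.5 kcal/mol of the barrier at ωB97M-V/def2-TZVP in eight of ten or more of these steps: allow for as much on a next step of the class. For this step the sum is 11.5 kcal/mol and the barrier at ωB97M-V/def2-TZVP 11.2 kcal/mol: 0.3 kcal/mol apart, within the allowance.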